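`CN[C:6](=O)[C:7](=[O:8])[NH:4]O`

The bond to be made, N4-C6, and the two to be broken, C7-C6 and N4-C7, stand in the labelled reaction `CN[C:6](=O)[C:7](=[O:8])[NH:4]O>>[O+:8]#[C-:7].CN[C:6](=O)[NH:4]O`. The steps of its class are taken from two public data sets and computed anew: those in which the same pattern of bonds between the same elements forms, breaks and changes in order. The reactant is a diamide of oxalic acid: the two carbonyl carbons, C6 and C7, are joined directly to each other. C6 carries an unlabelled carbonyl oxygen and a methylamino group, whose nitrogen is not among the reacting atoms. C7 carries the carbonyl oxygen O8 and the nitrogen N4. N4 in turn bears one hydrogen and a hydroxy group, neither of them labelled. N4 is bonded to C7 and stands two bonds from C6, with C7 between them. Two bonds at C7 are lost: C7-C6 breaks and N4-C7 breaks, which leaves C7 bonded to O8 alone. N4-C6 forms between the nitrogen and the neighbouring carbonyl carbon. The methylamino group, the unlabelled carbonyl oxygen, the hydrogen on N4 and the hydroxy group are bystanders as drawn: each stays on the atom that holds it in the reactant. C7-O8 is drawn as a double bond in the reactant and as a triple bond in the product. At the saddle point N4, C6 and C7 make up a ring of three atoms, and C7-O8 is the changing bond that lies outside it. The products are carbon monoxide, with a formal negative charge on C7 and a formal positive charge on O8, and a urea, whose carbonyl carbon C6 now stands between the methylamino nitrogen and N4. The geometries come from B3LYP-D3(BJ)/def2-SVP; the barriers, electronic energies in the gas phase, count from the minimum at the reactant end of the path. The barrier of this step: 81.3 kcal/mol at B3LYP/def2-SVP; 80.5 kcal/mol at B3LYP-D3(BJ)/def2-SVP; the move, -0.8 kcal/mol. The class's own record, 58 steps computed alike: a median move of -0.6 kcal/mol, eight of ten from -1.3 kcal/mol to -0.1 kcal/mol: this step lies inside that span. In eight of ten or more of these steps the class's median, added to the barrier at B3LYP/def2-SVP, gave the barrier at B3LYP-D3(BJ)/def2-SVP to within 0.7 kcal/mol: on a next step of the class computed alike allow for that much. This step's own sum, 80.7 kcal/mol, misses its barrier at B3LYP-D3(BJ)/def2-SVP by 0.2 kcal/mol: within the allowance; with nothing added the two barriers lie 0.8 kcal/mol apart; this step is one of the 58 steps counted.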